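In the step `NC(=O)[C@@H]1C[C@@H:1]2[CH:6]=[CH:4][C@H:3]1[N:5]=[N:9]2>>NC(=O)[C@@H]1C[CH:1]=[CH:6][CH:4]=[CH:3]1.[N:9]#[N:5]`, the carbon next to C3 bears the carboxamide group, and the carbon next to C1 is a methylene carbon with no substituent. C1 and C3 each carry one hydrogen. The reactant holds a six-membered ring of carbon atoms with one carbon-carbon double bond in it. In that ring C1 is joined to C6, C6 to C4 by the double bond, and C4 to C3; the methylene carbon and the carbon with the carboxamide group complete the ring between C1 and C3. Two nitrogen atoms joined by a double bond link C1 and C3: N9 is bonded to C1 and N5 to C3. The reaction expels these two nitrogen atoms as dinitrogen. C1-N9 breaks, N5-C3 breaks, and N9-N5 rises to a triple bond. In the carbon ring, C1-C6 and C3-C4 each rise to a double bond, and C4-C6 drops to a single bond. The new conjugated diene has C1 and C3 at its ends, each bearing one hydrogen and no nitrogen. For this reaction's class there is a card (a summary in numbers, counted over reactions of one class), made from 37 reactions that we computed ourselves; as drawn, each is a retro-Diels-Alder loss of dinitrogen from the bridged adduct of an azine and an alkene or allene; all of them start from the adduct of 3-methyl-1,2,4,5-tetrazine, pyridazine or a 1,2,4-triazine, and ethene, a monosubstituted alkene, an (E)-1,2-disubstituted alkene, a 1,1-disubstituted alkene or a cyclopropene; each holds 9 to 12 non-hydrogen atoms in all. The level is ωB97M-V/def2-TZVP//B3LYP-D3(BJ)/def2-SVP in the gas phase, the energies are electronic, and a barrier counts from the minimum at the reactant end of the path. The card's barriers: median 10.0 kcal/mol; eight in ten from 8.8 kcal/mol to 11.4 kcal/mol. On its own members, one left out at a time, the card's estimate errs by 0.8 kcal/mol on the mean and stays within two kcal/mol for 92% of them. The card's estimate for this reaction, made without it, comes to 10.0 kcal/mol. Computed, this reaction's barrier comes to 10.2 kcal/mol. The range of eight in ten of the card's barriers has this one inside it. By 0.2 kcal/mol the estimate is too low: a miss smaller than the card's mean error, 0.8 kcal/mol. The card tells the two breaking bonds by their length: in each of its reactions the shorter one and the longer one; at the saddle point, the shorter breaking bond (C1-N9 here) measures 1.79 Å to 1.82 Å in eight of ten of the card's reactions, 1.81 Å by the card's estimate and 1.81 Å in the calculation; the longer breaking bond (N5-C3 here) measures 1.81 Å to 1.84 Å in eight of ten of the card's reactions, 1.83 Å by the card's estimate and 1.83 Å in the calculation.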